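`Br[C:7]#[N+:8][O-:4].C/[CH:3]=[N:5]/C>>C[C@@H:3]1[O:4][N:8]=[C:7](Br)[N:5]1C`

`[CH:7]#[N+:8][O-:4].C/[CH:3]=[N:5]/C>>C[C@@H:3]1[O:4][N:8]=[CH:7][N:5]1C`

The two reactions shown share their class: either one, taken from left to right as drawn, is a 1,3-dipolar cycloaddition of a nitrile oxide to an imine.

The single change between the two structures is the group on C7: a bromine atom in the bromo member, a hydrogen atom in the hydrogen member. In each reaction the left-hand side holds two separate molecules: the nitrile oxide, a chain of C7, N8 and O4 with formal charges on N8 and O4, and the imine, with its double bond between C3 and N5. The right-hand side holds one uncharged molecule, a five-membered ring of C3, O4, N8, C7 and N5. Two bonds are new there, C7-N5 and O4-C3. N5-C3 drops to a single bond. C7-N8 is triple on the left-hand side and double on the right-hand side. The changed group sits directly on C7 on both sides, on an atom whose bonds change.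

The structures of reactants and products were optimised once, at B3LYP-D3(BJ)/def2-SVP, and their harmonic frequencies come from that level too; a difference of 1.0 kcal/mol or less is too close to call; above that, the lower reaction energy is the more negative or less positive one; either member's reaction energy is a difference between the separate, relaxed molecules of the two sides: right-hand side less left-hand side; the reaction energies compared come from the single level B3LYP-D3(BJ)/def2-SVP, for the gas phase; free energy is meant at 298.15 K, with each molecule as an ideal gas at 1 atm; where two molecules become one, the free motion of two is traded for vibration in one, and the entropy so lost puts the reaction energy in free energy above the electronic one.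

The bromo member has a reaction energy of -46.9 kcal/mol in electronic energy, the hydrogen member one of -40.4 kcal/mol, so that the bromo member lies 6.5 kcal/mol lower.

For the reaction energy in free energy the calculation returns -30.1 kcal/mol for the bromo member and -23.6 kcal/mol for the hydrogen member; the bromo member's reaction energy is the lower of the two, by 6.5 kcal/mol.

The difference, the hydrogen member's reaction energy less the bromo member's, is itself a reaction energy: that of a formal exchange, the hydrogen member's reaction run forwards and the bromo member's run backwards.

As the kind of energy changes, the bromo member's reaction energy shifts by +16.8 kcal/mol, the hydrogen member's by +16.8 kcal/mol; the difference is +6.5 kcal/mol both times: unchanged to the tenth.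

For 79 pairs from 66 reactions of the class, one reaction energy shifts by 17.2 kcal/mol and a pair's difference by 0.8 kcal/mol (median sizes); in eight pairs out of ten the difference changes by 1.9 kcal/mol at most; a lower member can be named in electronic energy in 66 pairs: in free energy the same member is lower in 57, the other in none, and the call is too close in 9; that count includes this pair.

For one more pair from the class, the difference in free energy can be put equal to the one in electronic energy, a rule that is off by 1.9 kcal/mol or less eight times out of ten; the lower member stays the lower in 57 of 66 pairs that can be ranked; for a single reaction energy the median shift is 17.2 kcal/mol, two times the difference's 0.8 kcal/mol or more; what is measured is the change of the kind of energy, not the error of the harmonic treatment.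

In this pair the difference is the same to the tenth at both settings, within the rule's 1.9 kcal/mol; in electronic energy as in free energy, the lower reaction energy belongs to the bromo member.

How often such an estimate holds was counted on some computed cases of the class; for further cases it may hold less often.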